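If one saddle point can carry several barriers, which number is the barrier of this reaction?

Start with the drawing: `C1CC1/[CH:4]=[CH:9]/[CH:7]=[CH2:2].FC(F)[CH:5]=[O:8]>>FC(F)[C@@H:5]1[C@H:4](C2CC2)[CH:9]=[CH:7][CH2:2][O:8]1`. On the left, a cyclopropyl ring sits on C4, one end of the chain, and C2 at the other end is a bare methylene end. C9 and C7 between them carry hydrogen alone. In the partner, the difluoromethyl group sits on C5, and O8 is the oxygen double-bonded to C5.

As drawn, from left to right, this step is a hetero-Diels-Alder reaction of a diene with a heterodienophile.

Two bonds form, C4-C5 and C2-O8. C5-O8 drops to a single bond, C9-C7 rises to a double bond, and C4-C9 and C7-C2 drop to single bonds. In the product the cyclopropyl ring stays on C4 and the difluoromethyl group stays on C5, now neighbours in a ring that also holds O8. At the transition state the reacting atoms form a ring of six atoms, and its shape is endo, with the difluoromethyl group as the reference.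

A barrier is a difference between two energies, so each quoted value needs a top and a zero. How high is the top? From which zero is it counted? What becomes of the value when the energy of the same structures is taken at other levels?

Let us fix a convention before any number: unless the sentence names something else, read every energy as electronic energy at ωB97M-V/def2-TZVP on geometries from B3LYP-D3(BJ)/def2-SVP in the gas phase and every barrier as measured from the separated molecules. Counted that way, the calculation finds a 20.8 kcal/mol barrier above the separated molecules, in electronic energy at ωB97M-V/def2-TZVP//B3LYP-D3(BJ)/def2-SVP in the gas phase.

Now change the zero. The two partners can also form a complex, a minimum of its own at the reactant end of the path. From there, the same saddle point has a 21.8 kcal/mol barrier above the complex of the two partners, in electronic energy at ωB97M-V/def2-TZVP//B3LYP-D3(BJ)/def2-SVP in the gas phase.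

How far apart do the two zeros lie at the level of the geometries? Counted from the complex of the two partners the barrier in electronic energy at B3LYP-D3(BJ)/def2-SVP in the gas phase is 3.6 kcal/mol higher than counted from the separated molecules. One caution: in a basis of this size each partner borrows the other's basis functions once the two are close, which lowers the complex and the transition state by a few kcal/mol against the separated molecules (basis-set superposition).

Next, hold the structures still and change the level alone. The barrier in electronic energy above the separated molecules in the gas phase, always with the saddle point and the minima on both sides as optimised at B3LYP-D3(BJ)/def2-SVP, comes to 14.2 kcal/mol at B3LYP-D3(BJ)/def2-SVP, 13.8 kcal/mol at B3LYP-D3(BJ)/6-31G(d), 20.6 kcal/mol at M06-2X/def2-TZVP, 17.3 kcal/mol at ωB97X-D/def2-SVP and 20.8 kcal/mol at ωB97M-V/def2-TZVP.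

Three shifts can then be read, one at a time. First, set against B3LYP-D3(BJ)/def2-SVP, B3LYP-D3(BJ)/6-31G(d)//B3LYP-D3(BJ)/def2-SVP moves the barrier, counted from the separated molecules, by 0.4 kcal/mol: the two values count as about the same; both barriers are in electronic energy in the gas phase. Next, set against B3LYP-D3(BJ)/def2-SVP, ωB97X-D/def2-SVP//B3LYP-D3(BJ)/def2-SVP raises the barrier, counted from the separated molecules, by 3.1 kcal/mol; both barriers are in electronic energy in the gas phase. Last, set against B3LYP-D3(BJ)/def2-SVP, M06-2X/def2-TZVP//B3LYP-D3(BJ)/def2-SVP raises the barrier, counted from the separated molecules, by 6.4 kcal/mol; both barriers are in electronic energy in the gas phase.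

Where does the step lead? It ends in the ring `FC(F)[C@H]1OCC=C[C@H]1C1CC1`.

The step has a -21.8 kcal/mol reaction energy between the minima at the two ends of the path, in electronic energy at B3LYP-D3(BJ)/def2-SVP in the gas phase.

It also has a -24.4 kcal/mol reaction energy between the minima at the two ends of the path, in electronic energy at ωB97M-V/def2-TZVP//B3LYP-D3(BJ)/def2-SVP in the gas phase.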